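`CC(C)/[CH:4]=[S+:3]/[O-:2].CC(C)(C)[C:1]#[CH:9]>>CC(C)[C@H:4]1[S:3][O:2][CH:9]=[C:1]1C(C)(C)C`

`CC(C)/[CH:4]=[S+:3]/[O-:2].O=[N+]([O-])c1cccc([C:1]#[CH:9])c1>>CC(C)[C@@H:4]1[S:3][O:2][CH:9]=[C:1]1c1cccc([N+](=O)[O-])c1`

Taken from left to right as drawn, the one reaction is a 1,3-dipolar cycloaddition of a sulfine (a thiocarbonyl oxide) to an alkyne and so is the other.

Same in both members: the sulfine on the left, with an isopropyl group on C4, C4 double-bonded to S3, a formal positive charge on S3, and O2 on S3 with a formal negative charge. Also the same: the partner is a terminal alkyne, with C1-C9 as the triple bond, one hydrogen on C9 and the varied group on C1. So each left-hand side is two separate molecules. Each right-hand side is one molecule: a five-membered ring running C4, S3, O2, C9, C1 and back to C4, carrying no formal charges. New bonds, for both members: C4-C1 and O2-C9. No drawn connection is lost. C4-S3, a double bond on the left, is a single bond on the right. C1-C9, a triple bond on the left, is a double bond on the right.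

The one thing that changes between members is the group on C1. In the tert-butyl member, the central carbon of the tert-butyl group is bonded straight to C1. In the 3-nitrophenyl member, a benzene ring is bonded to C1 through one ring carbon, and the nitro group stands meta to that carbon, further off from C1. On both sides of each reaction the group sits on C1, itself an atom whose bonds change: an alkyne carbon on the left, a ring carbon bonded to C4 and C9 on the right.

Only the level changes; the reaction energies stay electronic and in the gas phase; one definition serves both members: right-hand side less left-hand side, taken between the separate, relaxed molecules of the two sides; the structures of reactants and products were optimised once, at B3LYP-D3(BJ)/def2-SVP, and both levels use them; a difference of 1.0 kcal/mol or less is too close to call; above that, the lower reaction energy is the more negative or less positive one.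

At B3LYP-D3(BJ)/def2-SVP the reaction energy of the tert-butyl member is -62.8 kcal/mol and that of the 3-nitrophenyl member -67.2 kcal/mol; the two differ by 4.4 kcal/mol, with the 3-nitrophenyl member the lower.

The tert-butyl member's reaction energy at B3LYP-D3(BJ)/def2-TZVP amounts to -42.6 kcal/mol, the 3-nitrophenyl member's to -47.2 kcal/mol, so that the 3-nitrophenyl member lies 4.6 kcal/mol lower.

On paper, the 3-nitrophenyl member's reaction forwards and the tert-butyl member's backwards add up to an exchange, whose energy is the 3-nitrophenyl member's reaction energy less the tert-butyl member's.

The step from B3LYP-D3(BJ)/def2-SVP to B3LYP-D3(BJ)/def2-TZVP changes the reaction energy of the tert-butyl member by +20.2 kcal/mol and that of the 3-nitrophenyl member by +20.0 kcal/mol; the difference was -4.4 kcal/mol and becomes -4.6 kcal/mol: a change of 0.2 kcal/mol.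

From 461 reactions of this class 566 pairs were formed and counted: a reaction energy shifts by 18.9 kcal/mol in the median, a difference by 0.6 kcal/mol (sizes only); eight in ten differences change by 1.3 kcal/mol at most; a lower member can be named at B3LYP-D3(BJ)/def2-SVP in 435 pairs: at B3LYP-D3(BJ)/def2-TZVP the same member is lower in 389, the other in none, and the call is too close in 46; this pair was itself counted.

In the case of one more pair from this class, the difference at B3LYP-D3(BJ)/def2-SVP serves as the estimate at B3LYP-D3(BJ)/def2-TZVP, to within 1.3 kcal/mol eight times out of ten; the ranking is kept in 389 of 435 ranked pairs; for a single reaction energy the median shift is 18.9 kcal/mol, two times the difference's 0.6 kcal/mol or more; what is measured is the change of level, not the error of either level.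

Carried over unchanged, this pair's difference would be off by 0.2 kcal/mol, within the 1.3 kcal/mol allowed; the ranking is the same both times: the 3-nitrophenyl member lies lower at B3LYP-D3(BJ)/def2-SVP and at B3LYP-D3(BJ)/def2-TZVP.

How often such an estimate holds was counted on some computed cases of the class; for further cases it may hold less often.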